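The bonds to make and break lie between the labelled atoms of this reaction: `[H]/N=[CH:8]\[CH2:7][CH2:1][OH:5]>>[CH2:1]=[CH2:7].[H]/N=[CH:8]\[OH:5]`. The bonds that change in this step: a carbon-oxygen bond forms, a carbon-carbon bond breaks, a carbon-oxygen bond breaks and a carbon-carbon single bond becomes a double bond; the members of its class, steps that start from one molecule, drawn from two public data sets and recomputed here, share this pattern. For the class it counts which bonds change and which of them share an atom, nothing else in the molecule; no member has more than 10 non-hydrogen atoms.

The starting molecule, `[H]/N=[CH:8]\[CH2:7][CH2:1][OH:5]`, is one open chain of three carbons. C8 is the imine carbon at one end: it bears one hydrogen and a double bond to a nitrogen that carries its own hydrogen. C7 and C1 are the two methylene groups along the chain, and C1 bears the hydroxyl group, whose oxygen is O5. In the drawing, O5 and C8 stand three bonds apart, with C1 and C7 between them. The new C8-O5 bond joins those two atoms. C7-C8 breaks, C1-O5 breaks, and C1-C7 rises to a double bond. At the saddle point, C1, C7, C8 and O5 are the ring of four reacting atoms. The one molecule gives two. One product, `[CH2:1]=[CH2:7]`, is ethene, built from C1 and C7 alone, each now a methylene end of the new double bond. The other, `[H]/N=[CH:8]\[OH:5]`, has the hydroxyl group now on C8, beside the imine nitrogen and the hydrogen.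

Counted from the minimum at the reactant end of the path: electronic energies, gas phase, geometries from B3LYP-D3(BJ)/def2-SVP throughout. Between B3LYP-D3(BJ)/def2-SVP and ωB97M-V/def2-TZVP this step's barrier moves by +3.9 kcal/mol: from 75.5 kcal/mol to 79.4 kcal/mol. That move has a median of +3.6 kcal/mol in its class (343 steps computed alike) and runs from +0.9 kcal/mol to +6.6 kcal/mol in eight of ten: this step lies inside that span. A next step of this class computed alike: its barrier at B3LYP-D3(BJ)/def2-SVP plus the class's median, give or take 3.0 kcal/mol, is what to expect at ωB97M-V/def2-TZVP: it held in eight of ten or more of these steps. Taken as it is, this step's barrier at B3LYP-D3(BJ)/def2-SVP misses the one at ωB97M-V/def2-TZVP by 3.9 kcal/mol; with the median added the sum reads 79.1 kcal/mol and misses by 0.3 kcal/mol: within the allowance. The 343 steps counted include this step.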